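Start with what sits at the reacting atoms in this drawing: `COC(=O)[C:9](/[CH:6]=[CH:5]\[CH:4]=[CH2:1])=[C:2]=O>>COC(=O)[C:9]1=[CH:6][CH:5]=[CH:4][CH2:1][C:2]1=O`. The step drawn here, read from left to right, is a six-electron ring closure of a dienylketene to a cyclohexa-2,4-dienone. Which atoms are they, and what do they carry? At one end stands C2, the ketene carbon, doubly bound to its oxygen and to C9. C9 carries the methyl ester group and the four-carbon chain, which is attached through C6. At the far end of that chain stands C1, a methylene end, doubly bound to C4. Along the chain you read a double bond C6-C5, a single bond C5-C4 and the double bond C4-C1, with C9 and C4 drawn cis across C6-C5. What changes? C2-C1 forms. C2-C9 drops to a single bond, C9-C6 rises to a double bond, C6-C5 drops to a single bond, C5-C4 rises to a double bond, and C4-C1 drops to a single bond. What is new in the product? A six-membered carbon ring, in which C2 is a ketone carbon bonded to C1 and C1 is a ring methylene. On geometries from B3LYP-D3(BJ)/def2-SVP throughout: electronic energies in the gas phase, with barriers from the reactant at its lowest located minimum. The barrier of this step: 13.7 kcal/mol at M06-2X/def2-TZVP; 13.2 kcal/mol at ωB97M-V/def2-TZVP; the move, -0.5 kcal/mol. The 115 steps of its class computed alike show -0.7 kcal/mol in the median for that change, eight of ten between -1.1 kcal/mol and -0.4 kcal/mol: this step lies inside that span. Take the barrier at M06-2X/def2-TZVP of a next step computed alike and add the median of its class; the barrier at ωB97M-V/def2-TZVP should lie within 0.4 kcal/mol of that: in the class itself that held for eight of ten or more of the steps. With nothing added this step's barriers at M06-2X/def2-TZVP and at ωB97M-V/def2-TZVP lie 0.5 kcal/mol apart; once the median is added the distance is 0.2 kcal/mol (the sum: 13.0 kcal/mol): within the allowance. This step belongs to the 115 steps counted.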